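The bonds to be made and broken are read from the labels of `C[N+:7](C)([C@@H:2](C1OCCO1)[CH:5]=[CH2:6])[O-:4]>>C[N:7](C)[O:4][CH2:6]/[CH:5]=[CH:2]/C1OCCO1`: C6-O4 forms and C2-N7 breaks. The step drawn here, read from left to right, is a [2,3]-Meisenheimer rearrangement of an allylic amine oxide. The reactant is a tertiary amine oxide with two methyl groups on N7, which carries the formal positive charge, while O4 carries the formal negative charge. C2, the carbon that N7 is bonded to, is a stereocentre and carries a hydrogen, C5 and the acetal carbon of a dioxolane ring. C5 and C6 make up a terminal vinyl group, and C6 is its unsubstituted methylene end. O4 and C6 are the two ends of the chain O4, N7, C2, C5, C6, and the new bond joins these ends. The product is an isomer of the reactant, an alkoxyamine with no formal charge on any atom. In it O4 links N7 to C6, and C6 is now a saturated methylene carbon. C6-C5 drops to a single bond and C5-C2 rises to a double bond. That double bond is drawn trans, with C6 and the acetal carbon on opposite sides. C2 is an alkene carbon on the product side and no longer a stereocentre. In this class one molecule becomes another; the geometries, the harmonic frequencies and the energies all come from one level, B3LYP-D3(BJ)/def2-SVP in the gas phase; each reaction energy is the difference between the reactant and the product, each at its lowest located minimum: what the product side has, less what the reactant side has; ideal gases, 1 atm for each species, 298.15 K: so the free energies are defined; the entropy term is the step's change of entropy times minus the temperature, and entropy that is lost gives that term a plus sign. For this step the calculation gives a reaction energy of -14.6 kcal/mol in electronic energy and of -16.7 kcal/mol in free energy: its correction is -2.1 kcal/mol. By itself the entropy term is -1.8 kcal/mol: no molecule is gained or lost, so almost none of the free motion becomes vibration, or vibration free motion; zero-point energy and thermal enthalpy make up the other -0.3 kcal/mol of the correction. Class aside, over 17,607 computed steps in which one molecule becomes another, none larger than 26 non-hydrogen atoms, +0.1 kcal/mol is the median correction, and from -1.6 kcal/mol to +3.1 kcal/mol lie four in five; so the rule by the count of molecules reads, for a step of no known class: its electronic reaction energy unchanged, with 3.0 kcal/mol as the margin. Counting this class alone, 91 steps give a median correction of -1.8 kcal/mol, four in five between -2.5 kcal/mol and -1.0 kcal/mol; this step's own correction lies inside that range. On a further step of the class the estimate of the reaction energy in free energy is its electronic reaction energy less 1.8 kcal/mol, with a margin of 0.8 kcal/mol, that range's farthest reach from its median, which covers at least four in five of the counted steps; it is the correction's spread that the margin measures: how accurate the reaction energy is at this level is another matter. On this step the rule by the count of molecules adds nothing: -14.6 kcal/mol against -16.7 kcal/mol computed, 2.1 kcal/mol apart, inside the count's margin of 3.0 kcal/mol. By the class's median, -14.6 kcal/mol less 1.8 kcal/mol, the estimate for this step is -16.4 kcal/mol: a gap of 0.3 kcal/mol to the computed -16.7 kcal/mol, inside the class's margin of 0.8 kcal/mol; the nearer estimate is the class's.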